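`C[C@H:5]1[CH:9]=[C:6](c2ccncc2)[O:1]1`

A methyl group and one hydrogen sit on C5, one hydrogen sits on C9, and a pyridine ring sits on C6, in the reaction `C[C@H:5]1[CH:9]=[C:6](c2ccncc2)[O:1]1>>C/[CH:5]=[CH:9]/[C:6](c1ccncc1)=[O:1]`. As drawn, from left to right, this step is a four-electron ring opening of a 2H-oxete.

What does the reactant hold? Its small ring has four atoms: O1, C5, C9 and C6. O1 carries two single bonds, one to C5 and one to C6. C5 is a saturated carbon and a stereocentre as drawn, and its four neighbours are the methyl group, the hydrogen, O1 and C9. C9 and C6 share the one double bond of this ring. C6 therefore has three neighbours: C9, O1 and the pyridine ring, which is attached through the carbon opposite its nitrogen.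

Which bonds change? O1-C5 breaks, and that opens the ring. O1-C6 rises to a double bond. C9-C5 rises to a double bond. C6-C9 drops to a single bond. All four ring atoms have a part in these changes, while the methyl group, the pyridine ring and the hydrogens stay on the carbons that carry them.

What is new in the product, `C/[CH:5]=[CH:9]/[C:6](=[O:1])c1ccncc1`? It is an open-chain ketone, with O1 as the carbonyl oxygen on C6. The new carbon-carbon double bond is drawn trans: the methyl group on C5 stands across it from the carbonyl carbon on C9. The stereocentre at C5 is gone.

Electronic energies in the gas phase, barriers from the reactant at its lowest located minimum; both levels on geometries from B3LYP-D3(BJ)/def2-SVP.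

The barrier of this step: 23.2 kcal/mol at B3LYP-D3(BJ)/def2-SVP; 25.8 kcal/mol at ωB97M-V/def2-TZVP; the move, +2.6 kcal/mol.

Over 206 steps of the class, computed alike, that change has a median of +3.3 kcal/mol; its middle eight tenths run from +2.5 kcal/mol to +4.7 kcal/mol: this step lies inside that span.

For a next step of this class computed alike: add the class's median to the barrier at B3LYP-D3(BJ)/def2-SVP and allow for 1.4 kcal/mol: so near the sum came to the barrier at ωB97M-V/def2-TZVP in eight of ten or more of these steps.

On this step itself 23.2 kcal/mol with the median added gives 26.5 kcal/mol, 0.7 kcal/mol from the 25.8 kcal/mol at ωB97M-V/def2-TZVP: within that allowance.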